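The methylseleno member is drawn as `C/[N+:5]([CH2-:6])=[CH:7]/[C:3](C)=O.C[Se][CH:2]=[CH2:8]>>C[Se][C@H:2]1[C@@H:7]([C:3](C)=O)[N:5](C)[CH2:6][CH2:8]1`, the trifluoromethyl member as `C/[N+:5]([CH2-:6])=[CH:7]/[C:3](C)=O.FC(F)(F)[CH:2]=[CH2:8]>>C[N:5]1[CH2:6][CH2:8][C@@H:2](C(F)(F)F)[C@H:7]1[C:3](C)=O`.

The two reactions shown share their class: either one, taken from left to right as drawn, is a 1,3-dipolar cycloaddition of an azomethine ylide to an alkene.

Both left-hand sides hold the same azomethine ylide. In it, N5 bears a methyl group, the formal positive charge and a double bond to C7, while its neighbour C6 is a methylene end with the formal negative charge; C7 carries an acetyl group through C3. Beside the ylide stands, on each left-hand side, a monosubstituted alkene: C8 is its terminal methylene carbon and C2 its substituted carbon. Each right-hand side is one molecule, a saturated five-membered ring with one nitrogen atom. The ring runs from N5 through C6, C8, C2 and C7 back to N5. Two new bonds make it: C7-C2 forms between the acetyl-bearing carbon of the ylide and the substituted carbon of the alkene, and C6-C8 forms between the two methylene ends. C2-C8 drops to a single bond. The carbon-nitrogen double bond of the ylide is gone too, a single bond remaining in its place, and with it both formal charges. The one group that is changed stands on C2: the methylseleno member has a methylseleno group there, bound through selenium, and the trifluoromethyl member a trifluoromethyl group. On the left-hand side as on the right-hand side, that group sits directly on an atom whose bonds change.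

What is compared throughout is the reaction energy at B3LYP-D3(BJ)/def2-SVP in the gas phase; right-hand side less left-hand side, taken between the separate, relaxed molecules of the two sides: that is either member's reaction energy; the structures of reactants and products were optimised once, at B3LYP-D3(BJ)/def2-SVP, and their harmonic frequencies come from that level too; reaction energies are ranked with their signs, the more negative being the lower, and not ranked at 1.0 kcal/mol or less apart; in the free energies the temperature is 298.15 K and each molecule is an ideal gas at 1 atm; a product that is one molecule has less free motion than the two reactants had, and only the free energy counts that loss of entropy.

The methylseleno member has a reaction energy of -51.4 kcal/mol in electronic energy, the trifluoromethyl member one of -54.0 kcal/mol, so that the trifluoromethyl member lies 2.6 kcal/mol lower.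

In free energy the reaction energy of the methylseleno member is -33.0 kcal/mol and that of the trifluoromethyl member -35.0 kcal/mol: the trifluoromethyl member is lower in reaction energy by 2.0 kcal/mol.

The difference, the trifluoromethyl member's reaction energy less the methylseleno member's, is what a formal exchange would cost or give: the trifluoromethyl member's reaction forwards together with the methylseleno member's backwards.

On going from electronic energy to free energy the reaction energy of the methylseleno member shifts by +18.4 kcal/mol, the one of the trifluoromethyl member by +19.0 kcal/mol; the difference between the two changes by 0.6 kcal/mol, from -2.6 kcal/mol to -2.0 kcal/mol.

For 381 pairs from 354 reactions of the class, the median sizes are 18.6 kcal/mol for the shift of a reaction energy and 0.5 kcal/mol for the change of a difference; in eight pairs out of ten the change stays at 1.0 kcal/mol or less; a lower member can be named in electronic energy in 298 pairs: in free energy the same member is lower in 278, the other in none, and the call is too close in 20; this pair was itself counted.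

Given a further pair from this class, take the difference as it stands in electronic energy and use that value in free energy: eight pairs out of ten stay within 1.0 kcal/mol; of the 298 ranked pairs the ranking survives in 278; the 0.5 kcal/mol of a difference compares with 18.6 kcal/mol for a reaction energy on its own: at least double; the accuracy of the harmonic treatment is not what these counts test.

This pair's own difference changes by 0.6 kcal/mol between the two settings, within the rule's 1.0 kcal/mol; in electronic energy as in free energy, the lower reaction energy belongs to the trifluoromethyl member.

How often such an estimate holds was counted on some computed cases of the class; for further cases it may hold less often.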